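`COC(=O)[N-:3][N+:9](C)=[CH2:7].Fc1cccc([C:8]#[CH:2])c1>>COC(=O)[N:3]1[N:9](C)[CH2:7][CH:2]=[C:8]1c1cccc(F)c1`

`COC(=O)[N-:3][N+:9](C)=[CH2:7].N#CC[C:8]#[CH:2]>>COC(=O)[N:3]1[N:9](C)[CH2:7][CH:2]=[C:8]1CC#N`

The two reactions shown share their class: either one, taken from left to right as drawn, is a 1,3-dipolar cycloaddition of an azomethine imine to an alkyne.

Two things are the same in the 3-fluorophenyl member and the cyanomethyl member: the azomethine imine on the left-hand side, and the bonds that change. In that molecule N9 stands between C7 and N3. C7 is a methylene end, double-bonded to N9. N9 carries a methyl group and a formal positive charge. N3 carries a formal negative charge and a methyl ester group. The second molecule on the left-hand side of each reaction is a terminal alkyne, with C2 at the open end and C8 as its inner carbon, joined by a triple bond.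

The right-hand side of each reaction is a single molecule with a five-membered ring and no formal charges. Its ring atoms are, in order, N3, N9, C7, C2 and C8. Two bonds are new there: C7-C2 and N3-C8. The double bond C7-N9 of the left-hand side is now a single bond, and the triple bond C2-C8 is now a double bond.

The one group that is changed stands on C8, an atom whose bonds change, and it is on C8 on both sides. In the 3-fluorophenyl member C8 is bonded directly to a benzene ring, and the fluorine sits on that ring meta to C8. In the cyanomethyl member C8 is bonded to a methylene, and the cyano group sits on that methylene, one carbon away from C8.

What is compared throughout is the electronic reaction energy in the gas phase; right-hand side less left-hand side, taken between the separate, relaxed molecules of the two sides: that is either member's reaction energy; lower means more negative or less positive, and a lower member is named only where the two differ by more than 1.0 kcal/mol; the four numbers rest on the structures optimised at B3LYP-D3(BJ)/def2-SVP.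

For the reaction energy at B3LYP-D3(BJ)/def2-SVP the calculation returns -66.3 kcal/mol for the 3-fluorophenyl member and -72.5 kcal/mol for the cyanomethyl member, so that the cyanomethyl member lies 6.2 kcal/mol lower.

Taken at ωB97M-V/def2-TZVP, the reaction energy is -65.7 kcal/mol in the 3-fluorophenyl member's case and -71.0 kcal/mol in the cyanomethyl member's; the cyanomethyl member's reaction energy is the lower of the two, by 5.3 kcal/mol.

The difference, the cyanomethyl member's reaction energy less the 3-fluorophenyl member's, is what a formal exchange would cost or give: the cyanomethyl member's reaction forwards together with the 3-fluorophenyl member's backwards.

Between B3LYP-D3(BJ)/def2-SVP and ωB97M-V/def2-TZVP the shifts in reaction energy are +0.6 kcal/mol for the 3-fluorophenyl member, +1.5 kcal/mol for the cyanomethyl member; the difference between the two changes by 0.9 kcal/mol, from -6.2 kcal/mol to -5.3 kcal/mol.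

In this class, where 263 pairs of 257 reactions are counted, the median shift of a reaction energy is 1.8 kcal/mol in size, the median change of a difference 0.5 kcal/mol; eight in ten differences change by 0.9 kcal/mol or less; a lower member can be named at B3LYP-D3(BJ)/def2-SVP in 197 pairs: at ωB97M-V/def2-TZVP the same member is lower in 190, the other in none, and the call is too close in 7; this pair was itself counted for the class.

If a pair is a new one of this class, the difference at B3LYP-D3(BJ)/def2-SVP serves as the estimate at ωB97M-V/def2-TZVP, to within 0.9 kcal/mol eight times out of ten; the ranking is kept in 190 of 197 ranked pairs; for a single reaction energy the median shift is 1.8 kcal/mol: at least twice a difference's 0.5 kcal/mol; the accuracy of either level is not what these counts test.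

This pair's own difference changes by 0.9 kcal/mol between the two settings, within the rule's 0.9 kcal/mol; the cyanomethyl member stays the lower member, at B3LYP-D3(BJ)/def2-SVP and at ωB97M-V/def2-TZVP.

How often such an estimate holds was counted on some computed cases of the class; for further cases it may hold less often.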